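The bonds to make and to break are named by the atom labels of this reaction: `c1ccc(-[c:4]2[n:8][cH:11][cH:3][n:2][n:6]2)cc1.CS[CH:1]=[CH2:7]>>CS[C@H:1]1[C@@H:3]2[CH:11]=[N:8][C@@:4](c3ccccc3)([N:6]=[N:2]2)[CH2:7]1`. As drawn, from left to right, this step is a Diels-Alder reaction of an azine with an alkene. Two bonds have to be made: C4-C7 and C3-C1. No bond has to be broken outright; the rest of the work is a reshuffling of bond orders. The azine is a six-membered ring of three nitrogens and three carbons: N2, N6 and N8, with C3, C4 and C11. C4 stands between N6 and N8 and carries the phenyl group. C3 and C11 each carry one hydrogen, and the three nitrogens carry nothing. The alkene is methyl vinyl sulfide: C1 carries the methylthio group and one hydrogen, and C7 is the methylene end. C3 and C4 lie opposite each other in the ring, so the alkene spans the ring, its methylene end going to the phenyl-bearing carbon and its sulfur-bearing carbon going to C3. In the same step C7-C1 drops to a single bond. Inside the ring, C4-N6, C4-N8, N2-C3 and C11-C3 each drop to a single bond, while N6-N2 and N8-C11 each rise to a double bond. The product is bicyclic, with C3 and C4 as bridgeheads joined by three bridges of two atoms each: C1-C7, N6-N2 and N8-C11. C4 now bears the phenyl group, N6, N8 and C7; C3 bears one hydrogen, N2, C11 and C1; C7 bears two hydrogens, C4 and C1; C1 bears the methylthio group, one hydrogen, C3 and C7. Gas phase, electronic energies, barriers from the separated molecules; the geometries come from B3LYP-D3(BJ)/def2-SVP. 18.8 kcal/mol at B3LYP-D3(BJ)/def2-SVP, 21.8 kcal/mol at ωB97M-V/def2-TZVP: this step's barrier moves by +3.0 kcal/mol between the two. The 221 steps of its class computed alike show +4.2 kcal/mol in the median for that change, eight of ten between +3.2 kcal/mol and +6.0 kcal/mol: this step lies under the lower end of that span. Add the class's median to a barrier at B3LYP-D3(BJ)/def2-SVP: in eight of ten or more of these steps the sum lay within 1.8 kcal/mol of the barrier at ωB97M-V/def2-TZVP; on a next step of the class allow for as much. For this step too the sum came within the allowance: 23.0 kcal/mol, 1.2 kcal/mol from its barrier at ωB97M-V/def2-TZVP.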